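Start at the reactant end of the path, with two separate molecules and every bond as drawn. The step as drawn is `C/[CH:4]=[N+:1](/C)[O-:5].COC(=O)[C:6](C(F)(F)F)=[O:2]>>COC(=O)[C@:6]1(C(F)(F)F)[O:5][N:1](C)[C@@H:4](C)[O:2]1`. As drawn, from left to right, this step is a 1,3-dipolar cycloaddition of a nitrone to a carbonyl group.

In the first molecule, C4 carries a methyl group and one hydrogen and is double-bonded to N1; N1 carries a second methyl group and the positive charge, and O5, attached to N1, carries the negative charge. In the second molecule, C6 is double-bonded to O2 and carries the trifluoromethyl group and the ester group. Take only what the drawing proves. The right-hand side pairs C4 with O2 and O5 with C6: two bonds form, C4-O2 and O5-C6. C4-N1 drops to a single bond, and O2-C6 drops to a single bond. The product as drawn has a five-membered ring of two carbons, two oxygens and one nitrogen.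

The drawing gives no heights and no distances along the way, and those need their terms stated before any number is trusted. Barriers are counted from the complex of the two partners; unless something else is named they are given in electronic energy, in the gas phase, at B3LYP-D3(BJ)/def2-SVP. The bond orders are of Wiberg's kind, in the IAO basis.

Where do C4 and O2 stand, and O5 and C6, near the start of the stretch? In the calculation, 2% into the stretch of the path in which the bonds change, the electronic energy at B3LYP-D3(BJ)/def2-SVP in the gas phase stands at 1.6 kcal/mol above the complex of the two partners; C4-O2 is 2.65 Å long (bond order 0.05), O5-C6 is 2.19 Å long (0.18).

Now the pointed question: how high is the summit of this path? The calculation gives a barrier in electronic energy above the complex of the two partners at B3LYP-D3(BJ)/def2-SVP in the gas phase that comes to 12.0 kcal/mol. Beside it stands a barrier in electronic energy above the complex of the two partners at ωB97M-V/def2-TZVP//B3LYP-D3(BJ)/def2-SVP in the gas phase that comes to 9.4 kcal/mol.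

A height alone leaves the place open. Where does the transition state lie? The transition state lies at 63% of the stretch of the path in which the bonds change. And how much of their change have the two forming bonds made there? The two forming bonds have made 47% of their change in bond order at the transition state, on average: by that measure (under 40% early, over 60% late) it is central; where it lies on the way, in per cent of the stretch, is another measure. The path runs in one stage.

The transition state is endo: the methoxycarbonyl group on C6 points to the side of N1. It is also s-cis: the non-reacting carbonyl group on C6 has its oxygen on the same side of its bond to C6 as the double bond O2-C6.

At the other edge of the stretch, where do C4 and O2 stand, and O5 and C6? In the optimised path, 98% into the stretch of the path in which the bonds change, the electronic energy at B3LYP-D3(BJ)/def2-SVP in the gas phase stands at 1.3 kcal/mol below the complex of the two partners; C4-O2 is 1.52 Å long (bond order 0.82), O5-C6 is 1.48 Å long (0.88).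

The point at 98% of that stretch is not the path's end: its energy stands 3.7 kcal/mol above the minimum at the product end of the path. The calculation assigns the step a reaction energy of -5.0 kcal/mol in electronic energy between the minima at the two ends of the path at B3LYP-D3(BJ)/def2-SVP in the gas phase. For steps of this kind the more reliable ωB97M-V/def2-TZVP puts the reaction energy about 7 kcal/mol lower than B3LYP-D3(BJ)/def2-SVP does, which would make it about -12 kcal/mol for this step.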